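The bonds to be made carry their labels in `C/[N+:9]([CH2-:7])=[CH:5]\C#N.CN(C)[CH:1]=[CH2:3]>>CN(C)[C@H:1]1[CH2:7][N:9](C)[C@H:5](C#N)[CH2:3]1`: C5-C3 and C7-C1 form, and the drawing marks no bond as broken. As drawn, from left to right, this step is a 1,3-dipolar cycloaddition of an azomethine ylide to an alkene. In the ylide, N9 carries a formal positive charge, a methyl group and a double bond to C5, and it is singly bonded to C7, a methylene end with a formal negative charge. C5 bears one hydrogen and a cyano group. In the alkene partner, C1 bears one hydrogen and a dimethylamino group and is doubly bonded to C3, a methylene end. The new bond C5-C3 joins the cyano-bearing carbon to the methylene end of the alkene, and the new bond C7-C1 joins the methylene end of the ylide to the carbon with the dimethylamino group. The C3-C1 double bond drops to a single bond. The product is a neutral five-membered ring of C1, C7, N9, C5 and C3. In it, N9 has single bonds only, to C7, C5 and its methyl group, and carries no formal charge. C1 and C5 are stereocentres, each drawn with a defined configuration, and C3 stands between them in the ring. Nothing was optimised in a solvent model: the gas-phase geometries are kept, and the energy in such a model is computed on them as they are; each barrier stands above the separated molecules; one level serves throughout, B3LYP-D3(BJ)/def2-SVP, and the energies are electronic. For this step the calculation gives a barrier of 4.9 kcal/mol in the gas phase and of 6.8 kcal/mol in a conductor-like polarizable continuum model of toluene: the change of medium shifts the barrier by +1.9 kcal/mol. With 112 steps of this class counted, a median shift of +1.3 kcal/mol is found, and a span of +1.0 kcal/mol to +1.9 kcal/mol for eight of ten; this step is one of the counted; it lies at the upper edge of that span. For a further step that belongs to this class, its barrier in the gas phase plus 1.3 kcal/mol stands for the one in the conductor-like model of toluene, the margin being 0.6 kcal/mol (so far does the span reach from its median); the margin is on the shift alone, not on how true the continuum model is. This step's barrier by the rule is 4.9 kcal/mol plus 1.3 kcal/mol, which is 6.2 kcal/mol; the barrier computed in the conductor-like model of toluene is 6.8 kcal/mol, a distance of 0.6 kcal/mol, inside the margin; without the 1.3 kcal/mol of the rule the gap is 1.9 kcal/mol.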